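The groups next to the metal are set out in the step `[Rh+2:1]<-1<-2<-3<-4([O:6]C(C)=[O:3])(<-[c]5([c]4(C)[c]3([c-]1(C)[c]52C)C)C)<-[n:4]1c(c2c(c([nH]1)=O)cccc2)-c1ccc(c([cH:5]1)C)C>>[Rh+2:1]<-1<-2<-3<-45(<-[O:6]=C(C)[OH:3])(<-[n:4]6[nH]c(c7ccccc7c6-c6[c:5]5c(C)c(C)cc6)=O)<-[c-]5([c]4(C)[c]1(C)[c]3(C)[c]52C)C`. Arrows in the drawing mark ligand atoms that lend electrons to the metal, and neighbouring carbons with arrows are held side-on as one unit. In the starting complex Rh1 holds pentamethylcyclopentadienyl and acetate, and the ring nitrogen N4 of a phthalazinone also sits on the metal, with a dimethylphenyl group on the neighbouring ring carbon. Behind both energies and geometries stands OrbMol v2 (a neural network potential). At the start C5 is within reach of Rh1, a contact that is not drawn, and H5 sits on that carbon, with O3 as the free oxygen of the acetate. The step is a metalation of an aromatic carbon by rhodium, with the proton passed to a bound carboxylate. As drawn, Rh1-C5 and H5-O3 form, and C5-H5 breaks. This is one step of the cycle, from a complex treated as formed.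

Given the kind of step, the drawing and a short note on the start, and no number, the forecaster reasoned that the costly stages, opening a chelated acetate and bringing the arene in, were already paid. What remained, it judged, was mainly the passage of H5 to O3 within a ring-shaped arrangement, helped by a cationic metal that acidified the bound arene, and the barrier looked modest. It then added a little for C5, the hindered ortho position beside a ring methyl, since forming the metallacycle pushed that methyl toward the crowded capping ring and forced the aryl flat against the peri hydrogen of the phthalazinone. For the end it weighed a strong metal-aryl bond and a neutral acetic acid held through O6 against the lost ionic bond between carboxylate and metal, the broken bond from C5 to H5 and some strain, and it settled on a slightly downhill step. At the top it pictured the bond from the metal to carbon almost formed, only slightly longer than its final value, and the bond from C5 to H5 well stretched, with the proton about midway but still nearer carbon.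

OrbMol v2 was fitted to ωB97M-V/def2-TZVPD, and a small network trained at that level on similar steps corrected the electronic energies. The complex bears one positive charge, and no counterion was included. Counting starts at the starting minimum, in gas-phase electronic energy. The calculation puts before this step an activation barrier of 9.5 kcal/mol. The barrier rests on one starting conformer. The barrier counts from the form with a free carboxylate arm, not from the chelate. The step ends 1.5 kcal/mol below its start. Zero-point energy is left out of the electronic energies. The guess for the barrier, 10.0 kcal/mol, proved 0.5 kcal/mol too high, and on end minus start the forecaster named -2.0 kcal/mol, which is 0.5 kcal/mol too low.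

In the final structure a metallacycle runs from Rh1 through N4 and the carbons of the aryl link to C5, and acetic acid remains on the metal. Rh1-C5 is 2.63 Å at the outset, 2.23 Å at the top and 2.06 Å at the finish. For Rh1-C5 at the saddle point the forecast was 2.19 Å, 0.04 Å too short. C5-H5 moves from 1.09 Å at the outset to 1.36 Å at the top. For C5-H5 at the saddle the guess, 1.36 Å, equals what was computed. H5-O3 is 1.28 Å at the top and 0.99 Å at the finish. At the top the proton is thus slightly nearer oxygen, so the guess that it would still be nearer carbon did not hold. The angle C5-H5-O3 measures 168° at the top. O6 stays on the metal throughout, first as an oxygen of acetate and at the finish as the carbonyl oxygen of acetic acid. At the outset Rh1-O6 is 2.05 Å, at the top 2.11 Å, at the finish 2.17 Å. The angle O6-Rh1-C5 is 100° at the top, and the angle N4-Rh1-C5 is 75° at the top and 77° at the finish.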